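`Fc1ccccc1[NH2+:9][BH3-:4].O=[C:3]=[O:5]`

Look first at the amine end. N9 carries an aryl ring with a fluorine ortho to it, the boron B4 and two hydrogens, one of them H9, while B4 carries three hydrogens, one of them H4. Facing them is carbon dioxide, with C3 between two oxygens, one of them O5. Here is the step: `Fc1ccccc1[NH2+:9][BH3-:4].O=[C:3]=[O:5]>>Fc1ccccc1[NH:9][BH2:4].O=[CH:3][OH:5]`. The step drawn here, read from left to right, is a transfer of two hydrogens from an amine borane to carbon dioxide. Which bonds change? The bonds B4-H4 and H9-N9 break, and H4-C3 and H9-O5 form.

What should you expect from these structures alone? The forecaster reasoned that both hydrogens would have to arrive nearly together at a reluctant carbon dioxide. It thought the linear carbon would have to bend and the oxygen taking H9 would be weakly basic. The forecaster expected the aryl ring and its fluorine to make H9 more acidic, and it expected the same pull to make H4 less hydridic. For the overall energy, the forecaster reasoned that releasing the two hydrogens would be mildly favourable and that placing them on carbon dioxide would be close to thermoneutral, so it expected a step running slightly downhill.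

Now to the calculation, where energies are given in electronic energy at ωB97M-V/def2-TZVP//B3LYP-D3(BJ)/def2-SVP in the gas phase, unless something else is named, and a barrier is counted from the separated molecules. In the calculation the saddle point stands at a barrier in electronic energy above the separated molecules at ωB97M-V/def2-TZVP//B3LYP-D3(BJ)/def2-SVP in the gas phase that comes to 21.0 kcal/mol. The blind forecast of 30.0 kcal/mol for the barrier in electronic energy above the separated molecules at ωB97M-V/def2-TZVP//B3LYP-D3(BJ)/def2-SVP in the gas phase was 9.0 kcal/mol too high.

But which kind of energy do you mean when you say "the barrier"? With the zero-point term you reach a barrier in electronic energy with zero-point energy above the separated molecules at ωB97M-V/def2-TZVP//B3LYP-D3(BJ)/def2-SVP in the gas phase that comes to 19.4 kcal/mol. The enthalpy of activation is the heat that must go in, at constant pressure, to bring the starting molecules to the saddle point. For enthalpy you have a barrier in enthalpy above the separated molecules at ωB97M-V/def2-TZVP//B3LYP-D3(BJ)/def2-SVP in the gas phase that comes to 18.6 kcal/mol. Harmonic free energy brings you to a barrier in free energy (harmonic, 1 atm) above the separated molecules at ωB97M-V/def2-TZVP//B3LYP-D3(BJ)/def2-SVP in the gas phase that comes to 29.4 kcal/mol. Treat the low modes after Grimme and you find a barrier in free energy (low modes after Grimme, 1 atm) above the separated molecules at ωB97M-V/def2-TZVP//B3LYP-D3(BJ)/def2-SVP in the gas phase that comes to 30.1 kcal/mol. Turn to the other standard state and you have a barrier in free energy (harmonic, 1 M) above the separated molecules at ωB97M-V/def2-TZVP//B3LYP-D3(BJ)/def2-SVP in the gas phase that comes to 27.5 kcal/mol. Its low-mode counterpart is a barrier in free energy (low modes after Grimme, 1 M) above the separated molecules at ωB97M-V/def2-TZVP//B3LYP-D3(BJ)/def2-SVP in the gas phase that comes to 28.2 kcal/mol.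

From where do you count? So far every barrier has started at the separated molecules. Start at the complex and you have a barrier in electronic energy above the complex of the two partners at ωB97M-V/def2-TZVP//B3LYP-D3(BJ)/def2-SVP in the gas phase that comes to 26.4 kcal/mol. For free energy the same start gives a barrier in free energy (harmonic, 1 M) above the complex of the two partners at ωB97M-V/def2-TZVP//B3LYP-D3(BJ)/def2-SVP in the gas phase that comes to 25.8 kcal/mol. Counted from the complex of the two partners the barrier in electronic energy at B3LYP-D3(BJ)/def2-SVP in the gas phase is 7.4 kcal/mol higher than counted from the separated molecules. One caution: in a basis of this size each partner borrows the other's basis functions once the two are close, which lowers the complex and the transition state by a few kcal/mol against the separated molecules (basis-set superposition).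

Where does the step lead? The path shows a reaction energy of -0.5 kcal/mol in electronic energy between the minima at the two ends of the path at ωB97M-V/def2-TZVP//B3LYP-D3(BJ)/def2-SVP in the gas phase. The geometry calculation shows a reaction energy of -1.5 kcal/mol in electronic energy between the minima at the two ends of the path at B3LYP-D3(BJ)/def2-SVP in the gas phase. The free molecules show a reaction energy of -5.4 kcal/mol in electronic energy between the separate, relaxed molecules of the two sides at ωB97M-V/def2-TZVP//B3LYP-D3(BJ)/def2-SVP in the gas phase. On the overall energy of the step: the blind forecast of -4.0 kcal/mol for the reaction energy in electronic energy between the separate, relaxed molecules of the two sides at ωB97M-V/def2-TZVP//B3LYP-D3(BJ)/def2-SVP in the gas phase was 1.4 kcal/mol too high, which counts as a hit.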